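In `FC(F)(F)c1ccc([C:5]2=[CH:3][C@H:9]3CC[C@@H:7]2[C:6]3=[O:8])cc1>>[O+:8]#[C-:6].FC(F)(F)c1ccc([C:5]2=[CH:7]CC[CH:9]=[CH:3]2)cc1`, two bonds have to break, C9-C6 and C7-C6, and four others change their order: C9-C3, C5-C7, C6-O8 and C3-C5.

As drawn, from left to right, this step is a cheletropic loss of carbon monoxide from a cyclic ketone to a diene.

What is the reactant? The molecule `[O:8]=[C:6]1[C@H:7]2CC[C@@H:9]1[CH:3]=[C:5]2c1ccc(C(F)(F)F)cc1` is a bicyclic ketone. Its six-membered carbocycle runs through C5, C3, C9, two methylene carbons and C7, and it holds one carbon-carbon double bond, between C3 and C5. The carbonyl carbon C6 spans this ring as a one-atom bridge, bonded to C9 and to C7, and it carries O8. Two five-membered rings therefore share C6 as well: one passes through C3 and C5, the other through the two methylene carbons.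

What leaves, and what stays? C6 and O8 depart as carbon monoxide, `[C-:6]#[O+:8]`, drawn with a formal plus charge on O8 and a formal minus charge on C6. All the other atoms stay in the diene `FC(F)(F)c1ccc(C2=CCCC=C2)cc1`, a six-membered ring with two double bonds. No bond forms as drawn, and nothing joins the ring in place of C6.

What happens to the bonds that remain? C9-C3 rises to a double bond, and C5-C7 rises to a double bond. C3-C5, the double bond of the ketone, drops to a single bond and ends up between the two new double bonds. C6-O8 rises to a triple bond. C9 and C7 each give up their bond to C6, and the stereocentres drawn at these two atoms are gone in the diene.

What do the reacting atoms bear? C5 carries a benzene ring, and that ring has a trifluoromethyl group para to C5. C3 carries a hydrogen. C9 and C7 each carry one hydrogen and one methylene carbon. C6 carries nothing beyond O8 and its two ring neighbours.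

Are the two breaking bonds alike as drawn? C7 stands next to C5, the carbon with the benzene ring, and C9 stands next to C3, the carbon with the hydrogen. The two bonds to C6 therefore have different surroundings. The benzene ring, the trifluoromethyl group and the methylene carbons stay as drawn throughout.

How far have C9-C6 and C7-C6 come at the saddle point, and where does this step stand among its like?

At B3LYP-D3(BJ)/def2-SVP in the gas phase: electronic energies, counted from the minimum at the reactant end of the path; a bond's progress is the share made of its change in Wiberg bond order between the path's two ends. The step has a barrier of 34.6 kcal/mol and a reaction energy of +8.0 kcal/mol. The saddle point in numbers: C9-C6 2.15 Å (bond order 0.36) and C7-C6 2.06 Å (bond order 0.42).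

At the saddle point the two breaking bonds have come 57% of their way on the mean; its class, 333 steps computed alike, has a median of 58%, with eight of ten from 56% to 60%: this step lies at the lower edge of that span, within a point of its end. Cut in two at their median reaction energy, +28.4 kcal/mol, these steps stand so: the less uphill half has its saddle points at a median of 57%, the other half at 58%: within a point of each other: in this class the two halves do not part; this step is of the less uphill half. From class to class: of the 87 classes computed alike, the third whose median reaction energies are the most downhill (-107.9 kcal/mol to -31.5 kcal/mol) has its classes' saddle points at a median of 27%, the middle third 39%, the third at the uphill end (-9.5 kcal/mol to +39.7 kcal/mol) 51%; this step's class, at +28.4 kcal/mol, is of the last third; for related steps textbooks know this direction, the more downhill the earlier the saddle point, as the Hammond postulate. Eight of ten or more of the steps of this step's class keep within 2 points of its median; allow for as much on a next step of the class.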